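Which groups sit on the reacting atoms of this step, `Fc1c(F)c(F)c(/[N:9]=[CH:8]/[CH:1]=[N+:7]=[N-:3])c(F)c1F>>Fc1c(F)c(F)c(-[n:9]2[n:3][n:7][cH:1][cH:8]2)c(F)c1F`?

As drawn, from left to right, this step is a ring closure of an alpha-diazoimine to a 1,2,3-triazole.

The reactant is a chain of five atoms running from N9 to N3, with a benzene ring at the N9 end. N9 is the imine nitrogen, and it carries the pentafluorophenyl group: every ring carbon other than the one bonded to N9 bears a fluorine. C8 is the imine carbon, double-bonded to N9, and it bears one hydrogen. C1, its other neighbour, bears one hydrogen as well and carries the diazo group. In that group N7 is the central nitrogen, with a formal positive charge, and N3 is the terminal nitrogen, with a formal negative charge.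

Which bonds change between these atoms? The new bond is N9-N3, and it joins the two ends of the chain. N9-C8 and C1-N7 drop to single bonds, and C8-C1 rises to a double bond. The formal charges on N7 and N3 are gone.

What is new in the product? It holds a five-membered ring of three nitrogens and two carbons. N9 is now a ring atom bonded to N3, C8 and the pentafluorophenyl group, and N3 has N7 and N9 as its ring neighbours.

On geometries from B3LYP-D3(BJ)/def2-SVP throughout: electronic energies in the gas phase, with barriers from the reactant at its lowest located minimum.

From B3LYP/def2-SVP to B3LYP-D3(BJ)/def2-SVP this step's barrier goes from 8.4 kcal/mol to 7.4 kcal/mol: by -1.0 kcal/mol.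

The median move among 92 steps of its class computed alike is -0.7 kcal/mol; eight of ten of those steps lie between -1.1 kcal/mol and 0.0 kcal/mol: this step lies inside that span.

For a next step of this class computed alike, add the class's median to its barrier at B3LYP/def2-SVP and allow 0.7 kcal/mol either way for the barrier at B3LYP-D3(BJ)/def2-SVP: the sum lay that near in eight of ten or more of the steps counted.

By themselves this step's two barriers differ by 1.0 kcal/mol; with the median added the sum reads 7.7 kcal/mol and misses by 0.3 kcal/mol: within the allowance.

This step belongs to the 92 steps counted.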